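`c1ccc([C:8]#[N+:5][S-:6])cc1.COCC[C:9]#[CH:7]>>COCC[c:9]1[c:8](-c2ccccc2)[n:5][s:6][cH:7]1`

`c1ccc([C:8]#[N+:5][S-:6])cc1.FC(F)(F)C[C:9]#[CH:7]>>FC(F)(F)C[c:9]1[c:8](-c2ccccc2)[n:5][s:6][cH:7]1`

As drawn, from left to right, either reaction is a 1,3-dipolar cycloaddition of a nitrile sulfide to an alkyne.

One group is the whole difference between the two: the methoxymethyl member carries a methoxymethyl group on its alkyne at the spot where the trifluoromethyl member carries a trifluoromethyl group. The other partner is the same molecule in both reactions, benzonitrile sulfide: a phenyl ring on C8, C8 triply bonded to N5, and N5 bonded to S6, drawn with a positive charge on N5 and a negative charge on S6. Each alkyne is terminal: C7 holds a hydrogen and is triply bonded to C9, and C9 holds the side chain. In the methoxymethyl member that chain runs from C9 to a methylene carbon and on to the methoxymethyl group. In the trifluoromethyl member it runs from C9 to a methylene carbon and on to the trifluoromethyl group. The changed group stands on that methylene carbon, one carbon away from C9, and touches no atom that gains a bond. Two bonds form in each reaction: C8-C9 joins the nitrile carbon to the inner alkyne carbon, and S6-C7 joins the sulfur to the terminal alkyne carbon. No bond breaks as drawn. Each product is an isothiazole, a ring of five atoms. Its ring runs through C7, C9, C8, N5 and S6, with the phenyl ring on C8, the side chain on C9 and the hydrogen on C7.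

The zero of both barriers is the separated molecules; the barriers are given in electronic energy, in the gas phase; no structure is optimised anew for either level: the geometries are those of B3LYP-D3(BJ)/def2-SVP; a gap is called only where it is larger than 1.0 kcal/mol.

At B3LYP/def2-SVP one finds a barrier of 20.3 kcal/mol for the methoxymethyl member and of 16.0 kcal/mol for the trifluoromethyl member: the two lie 4.3 kcal/mol apart, and the trifluoromethyl member has the lower barrier.

At B3LYP-D3(BJ)/def2-SVP the calculation gives 8.6 kcal/mol for the methoxymethyl member and 7.5 kcal/mol for the trifluoromethyl member; between the two lies a gap of 1.1 kcal/mol, the trifluoromethyl member being the lower.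

The methoxymethyl member's barrier moves by -11.7 kcal/mol from B3LYP/def2-SVP to B3LYP-D3(BJ)/def2-SVP, the trifluoromethyl member's by -8.5 kcal/mol; taken as the trifluoromethyl member's barrier less the methoxymethyl member's, the gap is -4.3 kcal/mol at B3LYP/def2-SVP and -1.1 kcal/mol at B3LYP-D3(BJ)/def2-SVP, a move of 3.2 kcal/mol.

For the 383 pairs counted in this class, which 291 reactions make up, a single barrier moves by a median of 7.9 kcal/mol, the gap of a pair by a median of 0.3 kcal/mol, signs left aside; eight of ten gaps stay within 1.2 kcal/mol; of the 148 pairs with a called gap at B3LYP/def2-SVP the order is the same at B3LYP-D3(BJ)/def2-SVP for 94, the other way round for 15 and too close to call for 39; this pair is among those counted.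

If a further pair of this class is in question, the gap at B3LYP/def2-SVP carries over to B3LYP-D3(BJ)/def2-SVP as it is, within 1.2 kcal/mol in eight cases of ten; against a gap's 0.3 kcal/mol, a barrier's own median move is 7.9 kcal/mol: twice as much or more; how true either level is lies outside these numbers.

This pair's gap moves by 3.2 kcal/mol, beyond the allowance of 1.2 kcal/mol; the trifluoromethyl member has the lower barrier at B3LYP/def2-SVP and at B3LYP-D3(BJ)/def2-SVP alike: the order holds.

How often such an estimate holds was counted on some computed cases of the class; for further cases it may hold less often.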